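In `FC(F)(F)c1ccc([N:2]=[N+:7]=[N-:6])cc1.[CH:5]#[CH:9]>>FC(F)(F)c1ccc(-[n:2]2[n:7][n:6][cH:9][cH:5]2)cc1` the bonds to make are N2-C5 and N6-C9, and the bonds with a change of order are N7-N6 and C5-C9. The step drawn here, read from left to right, is a 1,3-dipolar cycloaddition of an azide to an alkyne.

Take the molecules one at a time. The left-hand molecule is an aryl azide: a benzene ring with a chain of three nitrogens on one carbon and a trifluoromethyl group on the carbon opposite, para to it. N2 is the nitrogen bonded to the benzene ring. N7 is the middle nitrogen and carries the formal plus charge. N6 is the end nitrogen, carries the formal minus charge and holds no substituent. The right-hand molecule is acetylene: two carbons, C5 and C9, joined by a triple bond, each holding one hydrogen and nothing else.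

Now the connections. N2 and N6 are the two ends of the azide chain, with N7 between them, and C5 and C9 are the two ends of the triple bond. N2-C5 forms on one side and N6-C9 forms on the other, so a ring closes. The product is a triazole, a five-membered ring that runs N2, N7, N6, C9, C5 and back to N2: three nitrogens in a row and two carbons side by side. N7-N6 is drawn as a double bond in the azide and C5-C9 as a triple bond in acetylene; in the triazole each is a bond of the ring.

As for what sits on the reacting atoms, N2 keeps its benzene ring, so the aryl group ends up on a ring nitrogen of the triazole, with the trifluoromethyl group still para on the benzene ring. C5 and C9 each keep their one hydrogen, and N7 and N6 carry no group at all. The formal charges of the azide are gone in the drawn product. C5 and C9 carry identical groups, so swapping them gives the same triazole, and a chemist has only one product to draw. Every atom of both starting molecules ends up in that product, and nothing leaves.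

How far have N2-C5 and N6-C9 come at the saddle point of this path?

Counted from the complex of the two partners, the energies are electronic, at B3LYP-D3(BJ)/def2-SVP in the gas phase; how far a bond has come is measured by the share made of its change in Wiberg bond order from end to end of the path. The barrier comes to 17.6 kcal/mol, the reaction energy to -68.0 kcal/mol. The saddle point in numbers: N2-C5 2.22 Å (bond order 0.27) and N6-C9 2.12 Å (bond order 0.33). On the mean the two forming bonds have come 23% of their way at the saddle point; the 145 steps of its class computed alike show a median of 22%, eight of ten between 21% and 24%: this step lies at the upper edge of that span, within a point of its end. These steps split at their median reaction energy, -66.6 kcal/mol: the more downhill half has its saddle points at a median of 21%, the other half at 22%: within a point of each other: in this class the two halves do not part; this step is of the more downhill half. Three classes computed alike, in the order of their median reaction energies, each with that median and with the median of how far the bonds have come at its saddle points: this step's own class, 145 steps: -66.6 kcal/mol, 22%; 37 steps of the kind a transfer of two hydrogens from formic acid to an imine, drawn as one step: -17.3 kcal/mol, 50%; 143 steps of the kind a [2+2] cycloreversion of a beta-lactone to a ketene and a carbonyl compound: +25.4 kcal/mol, 62%. On a next step of this step's class allow for 2 points to either side of the class's median: eight of ten or more of its steps lie within that.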